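In `CC(C)(C)[N+:9](=[CH2:2])[O-:4]` a tert-butyl group sits on the formally cationic N9, whose other two neighbours are the methylene carbon C2 and the formally anionic oxygen O4. In `C[Se][CH:5]=[CH2:1]` a methylseleno group sits on C5, and its double-bond partner C1 carries hydrogens alone. The step joins them as `CC(C)(C)[N+:9](=[CH2:2])[O-:4].C[Se][CH:5]=[CH2:1]>>C[Se][C@@H:5]1[CH2:2][N:9](C(C)(C)C)[O:4][CH2:1]1`. The step drawn here, read from left to right, is a 1,3-dipolar cycloaddition of a nitrone to an alkene. Two bonds form, C2-C5 and O4-C1, so the methylseleno group ends up on a ring carbon bonded to C2, and the tert-butyl group stays on N9. In the same step C2-N9 and C5-C1 each drop to a single bond. The product ring holds five members, in the sequence C5, C2, N9, O4, C1, and C5 becomes a stereocentre. The transition state on this path is the endo one.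

How high should the climb be? The forecaster judged the selenium group to be no strong activator of the alkene. It reasoned that the tert-butyl group would nudge the barrier upward. The forecaster reasoned that a new carbon-carbon and a new carbon-oxygen single bond would pay for the pi bonds given up. Such a trade should release energy. It expected the tert-butyl and selenium groups to give back some of that gain in the product.

The level is ωB97M-V/def2-TZVP//B3LYP-D3(BJ)/def2-SVP in the gas phase, the energies are given in electronic energy and a barrier is counted from the separated molecules, unless something else is named. For the climb to the saddle point, the calculation gives a barrier of 13.3 kcal/mol at ωB97M-V/def2-TZVP//B3LYP-D3(BJ)/def2-SVP in the gas phase, in electronic energy, above the separated molecules. As to the height of that climb, the blind forecast of 18.0 kcal/mol for the barrier in electronic energy above the separated molecules at ωB97M-V/def2-TZVP//B3LYP-D3(BJ)/def2-SVP in the gas phase was 4.7 kcal/mol too high.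

The same saddle point carries other numbers, according to the kind of energy quoted. The first entry of the series is a barrier of 15.0 kcal/mol at ωB97M-V/def2-TZVP//B3LYP-D3(BJ)/def2-SVP in the gas phase, in electronic energy with zero-point energy, above the separated molecules. The enthalpy of activation is the difference in enthalpy between the saddle point and the separated molecules, with the thermal energy of their motions included at constant pressure. This step has a barrier of 14.4 kcal/mol at ωB97M-V/def2-TZVP//B3LYP-D3(BJ)/def2-SVP in the gas phase, in enthalpy, above the separated molecules. Free energy comes next, and the barrier, counted from the separated molecules, rises by 14.7 kcal/mol when free energy (harmonic, 1 atm) takes the place of electronic energy at B3LYP-D3(BJ)/def2-SVP in the gas phase. The treatment of the low modes then gives a barrier of 28.7 kcal/mol at ωB97M-V/def2-TZVP//B3LYP-D3(BJ)/def2-SVP in the gas phase, in free energy (low modes after Grimme, 1 atm), above the separated molecules. The change of standard state completes the series, with a barrier of 26.8 kcal/mol at ωB97M-V/def2-TZVP//B3LYP-D3(BJ)/def2-SVP in the gas phase, in free energy (low modes after Grimme, 1 M), above the separated molecules. The harmonic counterpart is a barrier of 26.1 kcal/mol at ωB97M-V/def2-TZVP//B3LYP-D3(BJ)/def2-SVP in the gas phase, in free energy (harmonic, 1 M), above the separated molecules.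

The path ends with a reaction energy of -26.5 kcal/mol at ωB97M-V/def2-TZVP//B3LYP-D3(BJ)/def2-SVP in the gas phase, in electronic energy, between the minima at the two ends of the path. The same minima also carry a reaction energy of -20.0 kcal/mol at B3LYP-D3(BJ)/def2-SVP in the gas phase, in electronic energy, between the minima at the two ends of the path. The separate molecules give a reaction energy of -31.0 kcal/mol at ωB97M-V/def2-TZVP//B3LYP-D3(BJ)/def2-SVP in the gas phase, in electronic energy, between the separate, relaxed molecules of the two sides. The blind forecast of -25.0 kcal/mol for the reaction energy in electronic energy between the separate, relaxed molecules of the two sides at ωB97M-V/def2-TZVP//B3LYP-D3(BJ)/def2-SVP in the gas phase was 6.0 kcal/mol too high.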